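What sits on the reacting atoms? The first reaction as drawn supplies the answer: `C/[N+:3]([CH2-:2])=[CH:7]/c1ccc(F)cc1.C[CH:5]=[CH2:1]>>C[N:3]1[CH2:2][CH2:1][C@@H:5](C)[C@H:7]1c1ccc(F)cc1`. C7 carries the 4-fluorophenyl group and one hydrogen, and it is joined to N3, which bears a methyl group. C2, the other end of the dipole, is a methylene end on N3. On the alkene, C5 carries a methyl group and C1 is a methylene end. The second reaction differs in one group: `C/[N+:3]([CH2-:2])=[CH:7]/[C:6](C)=O.C[CH:5]=[CH2:1]>>C[N:3]1[CH2:2][CH2:1][C@@H:5](C)[C@H:7]1[C:6](C)=O`. C7 now carries the acetyl group. That group stands on an atom that gains a bond: C7-C5 forms, C2-C1 forms at the other end of the dipole, and a five-membered ring closes.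

What can the exchange on C7 do to the barrier, and in which direction? The forecaster reasoned that the carbonyl of the acetyl group would be in direct conjugation with C7. It reasoned that this should lower the empty orbital of the dipole substantially. The forecaster judged the 4-fluorophenyl group a mild pi system that would lower that orbital only slightly. Against propene, the narrowing of the orbital gap should be the dominant effect. The cost of giving up delocalization should be outweighed by that activation. The forecaster concluded that the acetyl member would have the lower barrier, and it guessed a size for that gap.

What follows is electronic energy at ωB97M-V/def2-TZVP on geometries from B3LYP-D3(BJ)/def2-SVP in the gas phase, with each barrier counted from the separated molecules, wherever nothing else is named. The blind forecast that the acetyl member would have the lower barrier does not hold: the barrier in electronic energy above the separated molecules at ωB97M-V/def2-TZVP//B3LYP-D3(BJ)/def2-SVP in the gas phase for the acetyl member, 6.0 kcal/mol, is higher than that for the 4-fluorophenyl member, 2.7 kcal/mol. On the size of the difference, the blind forecast of 2.0 kcal/mol for the gap by which the acetyl member would lie below the other, both barriers taken in electronic energy above the separated molecules at ωB97M-V/def2-TZVP//B3LYP-D3(BJ)/def2-SVP in the gas phase, came out 5.3 kcal/mol too large. That leaves the effect itself, from one member to the other: the barrier in electronic energy above the separated molecules at ωB97M-V/def2-TZVP//B3LYP-D3(BJ)/def2-SVP in the gas phase of the 4-fluorophenyl member lies 3.3 kcal/mol below that of the acetyl member.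

What has to be known next is the state of each new bond at the two transition states. The acetyl and 4-fluorophenyl groups stand on C7. The bond to ask about next is C7-C5. The bond orders are of Wiberg's kind, in the IAO basis, at B3LYP-D3(BJ)/def2-SVP. How long is C7-C5 in each member? C7-C5 at the transition state of the 4-fluorophenyl member, 2.63 Å, is shorter than that bond at the transition state of the acetyl member, 2.70 Å. How far has its bond order moved? The share of its change in bond order that C7-C5 has made at the transition state of the acetyl member, 20%, and that at the transition state of the 4-fluorophenyl member, 21%, are about the same.

C2 stands two bonds away from C7. What length does C2-C1 have? C2-C1 at the transition state of the acetyl member, 2.13 Å, is shorter than that bond at the transition state of the 4-fluorophenyl member, 2.28 Å. And its share of the change? The share of its change in bond order that C2-C1 has made at the transition state of the 4-fluorophenyl member, 31%, is smaller than that at the transition state of the acetyl member, 40%.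

How do the two bonds stand to each other within the acetyl member? C2-C1 is further along than C7-C5 at the transition state of the acetyl member. In the 4-fluorophenyl member the two distances can be compared: C2-C1 at the transition state of the 4-fluorophenyl member, 2.28 Å, is shorter than C7-C5, 2.63 Å. Where on the path do the two transition states stand? The transition state is early in both members. And where does the step end? The reaction energy in electronic energy between the separate, relaxed molecules of the two sides at ωB97M-V/def2-TZVP//B3LYP-D3(BJ)/def2-SVP in the gas phase for the 4-fluorophenyl member, -71.2 kcal/mol, is lower than that for the acetyl member, -56.1 kcal/mol.

Which distance at the transition state goes with the barrier in this pair?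

In this pair the lower barrier in electronic energy above the separated molecules at ωB97M-V/def2-TZVP//B3LYP-D3(BJ)/def2-SVP in the gas phase goes with the longer C2-C1 distance at the transition state.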